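Start with what sits at the reacting atoms in this reaction: `C[N:4]=[C:8]=Nc1cc(F)cc(F)c1.C[C:1](=[O:2])[OH:5]>>C[NH:4]/[C:8](=N/c1cc(F)cc(F)c1)[O:2][C:1](C)=[O:5]`. The step drawn here, read from left to right, is an addition of a carboxylic acid to a carbodiimide over a ring of six, giving the O-acylisourea.

What do you see in the carbodiimide? C8 stands at the centre, with one double bond to N4 and another to the second nitrogen. N4 carries a methyl group. The second nitrogen carries a phenyl ring with a fluorine atom at each of the two positions meta to that nitrogen. And what does the acid bring? Its carbon C1 carries a methyl group, a double bond to O2 and a single bond to O5, and O5 carries the hydrogen H5.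

Which bonds change? H5 passes from O5 to N4, so O5-H5 breaks and N4-H5 forms. The new bond C8-O2 forms at the oxygen that is doubly bonded in the acid. Meanwhile, O2-C1 drops to a single bond and C1-O5 rises to a double bond. N4-C8 also drops to a single bond.

What do you find in the product? N4 carries the methyl group, the former H5 and C8. O2 links C8 to C1, and O5 is now the carbonyl oxygen on C1.

A barrier is counted from the separated molecules; no structure was relaxed in a solvent model: each such model acts on the gas-phase geometries as they are; all barriers rest on electronic energies from B3LYP-D3(BJ)/def2-SVP. This step's barrier stands at 2.2 kcal/mol in the gas phase and at 6.9 kcal/mol in a conductor-like polarizable continuum model of acetonitrile, a shift of +4.7 kcal/mol with the change of medium. Across the 31 steps counted in this class, the shifts centre on a median of +4.1 kcal/mol, with eight of ten inside +2.8 kcal/mol to +4.7 kcal/mol; this step is one of the counted; it lies at the upper edge of that span. If a further step of this class is in question, the barrier in the gas phase plus 4.1 kcal/mol serves as the estimate of the one in the conductor-like model of acetonitrile, the margin being 1.3 kcal/mol, the farthest that the span runs from its median; the margin takes up the spread of the shift: how near a continuum model comes to a real solvent is another matter. This step's barrier by the rule is 2.2 kcal/mol plus 4.1 kcal/mol, which is 6.3 kcal/mol, beside 6.9 kcal/mol computed in the conductor-like model of acetonitrile; the two lie 0.6 kcal/mol apart, inside the margin; had nothing been added, 4.7 kcal/mol would lie between the two. With the geometries unchanged, a better level, ωB97M-V/def2-TZVP, gives this step a gas-phase barrier of 9.3 kcal/mol.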